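`CC1(C)C[C@@H:6]2[CH:3]=[N:9][C@H:2]1[N:1]=[N:8]2>>CC1(C)C[CH:6]=[CH:3][N:9]=[CH:2]1.[N:8]#[N:1]`

`C[C@@]1(CO)C[C@H:6]2[CH:3]=[N:9][C@@H:2]1[N:1]=[N:8]2>>C[C@@]1(CO)C[CH:6]=[CH:3][N:9]=[CH:2]1.[N:8]#[N:1]`

Taken from left to right as drawn, each of the two reactions is a retro-Diels-Alder loss of dinitrogen from the bridged adduct of an azine and an alkene or allene.

Same skeleton on the left in the methyl member and the hydroxymethyl member: a bridged bicycle with bridgeheads C6 and C2, joined by three two-atom bridges, namely N8 and N1, C3 and N9, and a methylene plus a quaternary carbon. Same outcome on the right in both: dinitrogen, made of N8 and N1, and a single six-membered ring holding one nitrogen. The bond changes are shared by both members. C6-N8 breaks and N1-C2 breaks, which takes N8 and N1 out of the ring system. C6-C3 rises to a double bond, C2-N9 rises to a double bond, and N9-C3 drops to a single bond. N8-N1, double on the left, is triple on the right. Now the one changed group: the methyl member carries two methyl groups on the quaternary carbon, and the hydroxymethyl member carries one methyl group and one hydroxymethyl group there. That carbon is bonded to C2: the changed group sits next to an atom whose bonds change, and the methylene separates that carbon from C6. The right-hand side keeps this position, with C2 now the carbon of the C2-N9 double bond.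

At neither level is a structure relaxed again: reactants and products stand as optimised at B3LYP-D3(BJ)/def2-SVP; one definition serves both members: right-hand side less left-hand side, taken between the separate, relaxed molecules of the two sides; a difference of 1.0 kcal/mol or less is too close to call; above that, the lower reaction energy is the more negative or less positive one; only the level changes; the reaction energies stay electronic and in the gas phase. At B3LYP/def2-SVP the reaction energy of the methyl member is -35.6 kcal/mol and that of the hydroxymethyl member -33.9 kcal/mol; the methyl member's reaction energy is the lower of the two, by 1.7 kcal/mol. For the reaction energy at B3LYP-D3(BJ)/def2-SVP the calculation returns -30.3 kcal/mol for the methyl member and -28.2 kcal/mol for the hydroxymethyl member; the methyl member's reaction energy is the lower of the two, by 2.1 kcal/mol. On paper, the hydroxymethyl member's reaction forwards and the methyl member's backwards add up to an exchange, whose energy is the hydroxymethyl member's reaction energy less the methyl member's. On going from B3LYP/def2-SVP to B3LYP-D3(BJ)/def2-SVP the reaction energy of the methyl member shifts by +5.3 kcal/mol, the one of the hydroxymethyl member by +5.7 kcal/mol; the difference reads +1.7 kcal/mol at B3LYP/def2-SVP and +2.1 kcal/mol at B3LYP-D3(BJ)/def2-SVP and so changes by 0.4 kcal/mol. In this class, where 416 pairs of 385 reactions are counted, the median sizes are 5.3 kcal/mol for the shift of a reaction energy and 0.3 kcal/mol for the change of a difference; in eight pairs out of ten the change stays at 0.6 kcal/mol or less; ranking is possible at B3LYP/def2-SVP for 199 pairs: at B3LYP-D3(BJ)/def2-SVP the ranking comes out the same in 170, opposite in none, too close to call in 29; this pair was itself counted for the class. Given a further pair from this class, the difference at B3LYP/def2-SVP is kept as the estimate at B3LYP-D3(BJ)/def2-SVP, with 0.6 kcal/mol either way covering eight cases out of ten; in 170 of the 199 ranked pairs the lower member stays the same; one reaction energy alone shifts by 5.3 kcal/mol in the median, at least double the 0.3 kcal/mol of a difference; the counts compare one setting with the other and give no verdict on either level. Held against that rule, this pair's difference changes by 0.4 kcal/mol, within the rule's 0.6 kcal/mol; at B3LYP/def2-SVP as at B3LYP-D3(BJ)/def2-SVP, the lower reaction energy belongs to the methyl member.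

How often such an estimate holds was counted on some computed cases of the class; for further cases it may hold less often.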